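`C/[N+:3]([CH2-:7])=[CH:9]/C#N.CO[CH:6]=[CH2:8]`

What does exchanging the methyl group on C6 of the alkene for a methoxy group do to the barrier of its cycloaddition with the ylide `[CH2-:7]/[N+:3](C)=[CH:9]\C#N`, and what differs at the transition state? The ylide is the same in both members: N3 carries a methyl group, C9 carries a cyano group, and C7 is a methylene end. The alkene is `[CH2:8]=[CH:6]OC` in the methoxy member and `[CH2:8]=[CH:6]C` in the methyl member, and in each C8 is the methylene end. Two bonds form, C9-C6 and C7-C8. The group that varies sits directly on C6, an atom that gains a bond. The product of the methoxy member, `CO[C@@H]1CCN(C)[C@@H]1C#N`, holds a ring of five atoms.

The forecaster reasoned that the cyano group would leave the ylide receptive to electron-rich partners. The forecaster thought that a methoxy group would donate strongly through its lone pairs and that a methyl group would donate only weakly. The better donor should draw the stronger charge-transfer stabilisation as the new bonds start to form. The forecaster concluded that the methoxy member would have the lower barrier and guessed a figure for the gap.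

Barriers are counted from the separated molecules; unless something else is named they are given in electronic energy, in the gas phase, at ωB97M-V/def2-TZVP//B3LYP-D3(BJ)/def2-SVP. Each member's transition state is the exo one; the endo paths are not compared here. The blind forecast that the methoxy member would have the lower barrier does not hold: the barrier in electronic energy above the separated molecules at ωB97M-V/def2-TZVP//B3LYP-D3(BJ)/def2-SVP in the gas phase for the methoxy member, 6.5 kcal/mol, is higher than that for the methyl member, 3.4 kcal/mol. As for the size of the gap, the blind forecast of 3.0 kcal/mol for the gap by which the methoxy member would lie below the other, both barriers taken in electronic energy above the separated molecules at ωB97M-V/def2-TZVP//B3LYP-D3(BJ)/def2-SVP in the gas phase, came out 6.1 kcal/mol too large. In the calculation, the barrier in electronic energy above the separated molecules at ωB97M-V/def2-TZVP//B3LYP-D3(BJ)/def2-SVP in the gas phase of the methoxy member lies 3.1 kcal/mol above that of the methyl member. Beside this comparison stands another: the barrier in electronic energy above the separated molecules at B3LYP-D3(BJ)/def2-SVP in the gas phase for the methyl member, -0.1 kcal/mol, is lower than that for the methoxy member, 1.6 kcal/mol.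

Now the transition states. By bond order is meant the Wiberg bond order in the IAO basis, by charge the IAO charge, at B3LYP-D3(BJ)/def2-SVP. The transition state is early in both members. The bond to ask about is C9-C6, which forms at the atom that carries the group. At that bond, C9-C6 at the transition state of the methoxy member, 2.71 Å, is longer than that bond at the transition state of the methyl member, 2.62 Å. The other new bond, C7-C8, forms at the methylene end of the alkene. Here C7-C8 at the transition state of the methyl member, 2.26 Å, is longer than that bond at the transition state of the methoxy member, 2.14 Å. Within the methyl member, C7-C8 at the transition state of the methyl member, 2.26 Å, is shorter than C9-C6, 2.62 Å. Within the methoxy member, C7-C8 at the transition state of the methoxy member, 2.14 Å, is shorter than C9-C6, 2.71 Å.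

Now the charges on the four reacting carbons. At the atom that bears the group, the charge on C6 at the transition state of the methyl member, -0.13 e, is more negative than that at the transition state of the methoxy member, 0.06 e. Its neighbour in the alkene comes next: the charge on C8 at the transition state of the methyl member, -0.31 e, is more positive than that at the transition state of the methoxy member, -0.37 e. On the ylide, the charge on C9 at the transition state of the methoxy member, -0.25 e, is more negative than that at the transition state of the methyl member, -0.22 e. At its methylene end, the charge on C7 at the transition state of the methyl member, -0.21 e, and that at the transition state of the methoxy member, -0.19 e, are about the same. At the end of the step, the reaction energy in electronic energy between the separate, relaxed molecules of the two sides at ωB97M-V/def2-TZVP//B3LYP-D3(BJ)/def2-SVP in the gas phase for the methoxy member, -60.0 kcal/mol, is higher than that for the methyl member, -62.6 kcal/mol.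

Does the barrier go along with the C9-C6 distance at the transition state?

In this pair the lower barrier in electronic energy above the separated molecules at ωB97M-V/def2-TZVP//B3LYP-D3(BJ)/def2-SVP in the gas phase goes with the shorter C9-C6 distance at the transition state.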